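Take nothing on trust; read each drawing atom by atom and check every claim against it.

Start with `C[CH:12]1[N:3]=[CH:6][CH:13](N)[CH2:2]1>>N[CH:13]=[CH2:2].C[CH:12]=[N+:3]=[CH-:6]`, the first reaction. Its reactant is a ring of five atoms, one of them nitrogen, with a methyl group and an amino group hanging from it. Every ring atom carries a label. C12 is a ring carbon with one hydrogen and the methyl group; its ring neighbours are N3 and C2. N3 is the ring nitrogen, drawn with a single bond to C12 and a double bond to C6. C6 is the carbon end of that double bond; it holds one hydrogen, and its other neighbour is C13. C13 is a ring carbon with one hydrogen and the amino group. C2 is a methylene group that links C13 back to C12. C13-C6 breaks and C12-C2 breaks, two ring bonds, each between two carbon atoms. With both gone the ring comes apart into two fragments, and no bond forms between atoms that were apart. C13-C2 rises to a double bond. That fragment is `N[CH:13]=[CH2:2]`, an ethene with the amino group where it was, on C13. C12-N3 rises to a double bond, and N3 keeps the double bond to C6 that the reactant already had. The other fragment is `C[CH:12]=[N+:3]=[CH-:6]`: three atoms in a row, two double bonds meeting at N3, a formal positive charge on N3, a formal negative charge on C6, the methyl group on C12.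

Now `C[CH:9](C)[NH:11][CH2:5][NH2:4]>>C[C-:9](C)[NH+:11]=[CH2:5].[NH3:4]`, the second reaction. Its reactant is an open chain with two nitrogen atoms. C9 is the middle carbon of an isopropyl group: it holds two methyl groups, the hydrogen H9 and the nitrogen N11. N11 is a nitrogen with one hydrogen of its own, placed between C9 and C5. C5 is a methylene group with a nitrogen on either side, N11 and N4. N4 is the amino group at the end of the chain, with two hydrogens. H9 is the one named hydrogen of the text, and at the start it sits on C9. C9-H9 breaks, C5-N4 breaks, and N4-H9 forms. N4 departs with its two hydrogens and with H9, and the result is ammonia, `[NH3:4]`. What stays is `C[C-:9](C)[NH+:11]=[CH2:5]`: C5 is now drawn with a double bond to N11, N11 has a formal positive charge and keeps its hydrogen, and C9 has a formal negative charge and keeps its two methyl groups. C9 and N11 are drawn with a single bond on both sides of the arrow.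

Set the two drawings side by side. Each reaction starts from a single molecule of carbon, nitrogen and hydrogen with an amino group on it, and each ends with a neutral molecule beside a carbon-nitrogen-carbon unit drawn with a plus on nitrogen and a minus on carbon. The differences are several. The first reaction starts from a ring and the second from a chain. In the first the amino group stays on its carbon, in the second it departs as ammonia. In the first the broken bonds join carbon to carbon and nothing new is bonded; in the second a carbon-hydrogen bond and a carbon-nitrogen bond break and a nitrogen-hydrogen bond forms. On the hydrogen question, one or more of the bonds that form or break in the second reaction end at a hydrogen atom, in the first reaction none does; both start from one molecule and end as more than one.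

All barriers here stand at ωB97M-V/def2-TZVP on geometries from B3LYP-D3(BJ)/def2-SVP in the gas phase; each barrier is counted from the minimum at the reactant end of the path. Temperature 298.15 K; zero-point and thermal terms from a frequency calculation at B3LYP-D3(BJ)/def2-SVP. The barrier of the first reaction, kind by kind, in kcal/mol: 80.4 (electronic energy), 75.6 (with zero-point energy), 76.5 (enthalpy), 74.7 (free energy, harmonic, 1 atm), 74.7 (free energy, low modes after Grimme, 1 M). The second reaction's barrier in kcal/mol: electronic energy 79.9; with zero-point energy 73.7; enthalpy 74.1; free energy (harmonic, 1 atm) 74.0; free energy (low modes after Grimme, 1 M) 73.5. Moving the standard state from 1 atm to 1 M leaves both free-energy barriers as they are: in each reaction one species goes in and one saddle point comes out. What is left of the last step once the standard state is set aside, 0.0 in the first reaction and -0.5 kcal/mol in the second, is the low modes' treatment after Grimme.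

For the ring that opens and the chain that sends out ammonia, counted as the first reaction's barrier less the second's, the gap is +0.5 kcal/mol in electronic energy and +1.2 kcal/mol in free energy (low modes after Grimme, 1 M): it has moved by no more than 1.0 kcal/mol. In the chain a hydrogen changes its partner and in the ring every hydrogen keeps its own; computed, zero-point energy shifts the second reaction's barrier by -6.2 and the first reaction's by -4.8 kcal/mol; 1.4 kcal/mol lies between the two steps, and the lower one is the second reaction's. Count the bonds to hydrogen off the two drawings, methyl groups and amino groups included, and hold the tally against the calculation: the first reaction has ten modes above 2,500 cm-1 in the reactant and ten at the saddle point; the second has twelve and eleven; in both the first count equals the number of bonds to hydrogen atoms. Between the ring that opens and the chain that gives up a hydrogen, the modes above 2,500 cm-1 move the first reaction's barrier by +0.7 and the second's by -3.8 kcal/mol: the second reaction's part is the lower by 4.5 kcal/mol; all other modes together move the first's by -5.5 and the second's by -2.4 kcal/mol. Among pairs where one member moves a hydrogen and the other leaves its hydrogens alone, the zero-point step is the lower where a hydrogen is among the atoms whose bonds form or break, as in 78 of 100 pairs of this kind. In the second reaction the bond to hydrogen that is being broken has lost its stiff stretch at the saddle point: that motion has become the way over the barrier; half a quantum of a stretch near 3,000 cm-1, some 4 kcal/mol, is no longer there to be paid. Next to other cleavages of one molecule where every hydrogen keeps its partner, -4.8 kcal/mol is the first reaction's zero-point step; the 5,257 reactions from one molecule with no hydrogen among the atoms whose bonds form or break have a median of -1.9, with the first tenth at -3.3 and the last at -0.8 kcal/mol: it lies below the first. Placed among its own kin, transfers of a hydrogen from carbon to nitrogen, -6.2 kcal/mol is the second reaction's zero-point step; the 624 reactions from one molecule, where a hydrogen goes from carbon to nitrogen, have a median of -3.9, with the first tenth at -4.9 and the last at -3.1 kcal/mol: it lies below the first.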